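Question: how high is the barrier of the cycloaddition `Cl[C:3](=[CH2:8])[CH:7]=[O:6].C1CO[CH:9]=[CH:1]C1>>Cl[C:3]1=[CH:7][O:6][C@@H:1]2CCCO[C@@H:9]2[CH2:8]1`, and what does the quoted number depend on?

Read the structures as drawn. In `Cl[C:3](=[CH2:8])[CH:7]=[O:6]` a chlorine sits on C3, which carries the methylene end C8 and the aldehyde carbon C7 with its oxygen O6. In `C1CO[CH:9]=[CH:1]C1` the double bond C9-C1 lies in a six-membered ring, and C9 is bonded to the ring oxygen. C8-C9 forms and O6-C1 forms. C3-C7 rises to a double bond, while C8-C3, C7-O6 and C9-C1 each drop to a single bond. The reacting atoms make a ring of six at the endo transition state.

The forecaster reasoned that the chlorine and the aldehyde would pull electrons from one partner while the ring oxygen would feed them to the other. It reasoned that joining C9 to C8 would use this polarity poorly and should cost energy. For the reaction energy, the forecaster argued that giving up a strong carbonyl pi bond should limit the release.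

Before any value, the convention: energies are given in electronic energy at ωB97M-V/def2-TZVP//B3LYP-D3(BJ)/def2-SVP in the gas phase, unless something else is named, and a barrier is counted from the separated molecules. The saddle point then stands at a barrier of 28.4 kcal/mol in electronic energy above the separated molecules at ωB97M-V/def2-TZVP//B3LYP-D3(BJ)/def2-SVP in the gas phase. On the height: the blind forecast of 23.0 kcal/mol for the barrier in electronic energy above the separated molecules at ωB97M-V/def2-TZVP//B3LYP-D3(BJ)/def2-SVP in the gas phase lies 5.4 kcal/mol under the calculated value. The product side shows a reaction energy in electronic energy between the separate, relaxed molecules of the two sides at ωB97M-V/def2-TZVP//B3LYP-D3(BJ)/def2-SVP in the gas phase that comes to -31.9 kcal/mol. The blind forecast of -17.0 kcal/mol for the reaction energy in electronic energy between the separate, relaxed molecules of the two sides at ωB97M-V/def2-TZVP//B3LYP-D3(BJ)/def2-SVP in the gas phase lies 14.9 kcal/mol over the calculated value.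

Now the kind of energy. Zero-point energy is the vibrational energy that a molecule keeps even in its lowest state. Going from electronic energy to electronic energy with zero-point energy at B3LYP-D3(BJ)/def2-SVP in the gas phase raises the barrier, counted from the separated molecules, by 1.4 kcal/mol. For the enthalpy, going from electronic energy to enthalpy at B3LYP-D3(BJ)/def2-SVP in the gas phase moves the barrier, counted from the separated molecules, by 0.7 kcal/mol, which counts as about the same. With thermal and entropy terms included, the calculation yields a barrier of 42.8 kcal/mol in free energy (harmonic, 1 atm) above the separated molecules at ωB97M-V/def2-TZVP//B3LYP-D3(BJ)/def2-SVP in the gas phase. Treating the low modes separately leads to a barrier of 43.4 kcal/mol in free energy (low modes after Grimme, 1 atm) above the separated molecules at ωB97M-V/def2-TZVP//B3LYP-D3(BJ)/def2-SVP in the gas phase. With the other standard state one finds a barrier of 41.5 kcal/mol in free energy (low modes after Grimme, 1 M) above the separated molecules at ωB97M-V/def2-TZVP//B3LYP-D3(BJ)/def2-SVP in the gas phase.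

Finally the starting point of the count. The two partners form a complex, and from it the same saddle point has a barrier of 32.1 kcal/mol in electronic energy above the complex of the two partners at ωB97M-V/def2-TZVP//B3LYP-D3(BJ)/def2-SVP in the gas phase. At the level of the geometry, counted from the complex of the two partners the barrier in electronic energy at B3LYP-D3(BJ)/def2-SVP in the gas phase is 6.5 kcal/mol higher than counted from the separated molecules. Keep basis-set superposition in mind: with a double-zeta basis, partners that sit close use each other's basis functions, so the complex and the saddle point both come out a few kcal/mol too low relative to the separated molecules.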